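How high is the barrier of the step in front of you? Here it is, as drawn: `C[c:7]1[n:3][n:1][c:4](-c2ccc(C(=O)Nc3ccc(C(=O)c4ccccc4)c(N)n3)cc2)[n:5][n:8]1.C1C[CH:9]=[CH:11]1>>C[C@@:7]12[N:3]=[N:1][C@@:4](c3ccc(C(=O)Nc4ccc(C(=O)c5ccccc5)c(N)n4)cc3)([N:5]=[N:8]1)[C@H:11]1CC[C@@H:9]21`

The drawing shows a cycloaddition of an alkene to a tetrazine, as far as the bicycle that still holds nitrogen.

Take the left side first. The substrate has a six-membered ring with four nitrogens, N1, N3, N5 and N8, and two carbons, C4 and C7. What sits on those carbons? C7 carries a methyl group. C4 carries a benzene ring, and that ring is joined through an amide to a pyridine ring with an amino group and a benzoyl group. The cyclobutene brings C9 and C11, the two carbons of the double bond in its four-membered ring.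

Now compare the two sides. What has to change? C4-C11 forms, and C7-C9 forms. C11-C9 turns into a single bond. N3-N1 becomes a double bond, and so does N5-N8. In the product, C4 and C7 each carry four single bonds.

That leaves you with open questions. C4 and C7 carry different groups, so do the new bonds have the same length at the transition state? How far has each of the other bonds changed there? And which partner gives electrons? The origin of the energies and geometries is a neural network potential named OrbMol v2. The potential imitates ωB97M-V with def2-TZVPD. Energies and geometries both include a correction from a small network taught on similar steps at the potential's target DFT level.

Begin with the lengths. C7-C9 at the saddle point, 2.12 Å, is shorter than C4-C11, 2.18 Å.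

For the state of each bond, you need one definition: Wiberg bond orders and charges are from GFN2-xTB. The new bonds show a bond order of 0.27 for C4-C11 at the transition state and a bond order of 0.31 for C7-C9. In the cyclobutene, the old double bond has a bond order of 1.52 for C11-C9. Turn to the nitrogen-nitrogen bonds of the substrate, and you find a bond order of 1.54 for N3-N1 and a bond order of 1.54 for N5-N8. Around C4, the ring has a bond order of 1.23 for N1-C4 and a bond order of 1.24 for C4-N5. Around C7, you read a bond order of 1.23 for C7-N3 and a bond order of 1.23 for C7-N8.

Which way do the electrons go? The cyclobutene has given up electron density at the saddle point, and the substrate has taken up electron density at the saddle point.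

Now for the energy, and with it the question we opened on.

The zero is the separate molecules, with gas-phase electronic energy.

How high is the climb, then? This step has a barrier of 8.7 kcal/mol. The path was traced from a single initial conformer.

And where do the two sides stand in the calculation? The step closes with an energy of reaction of -29.2 kcal/mol between the separated, relaxed molecules of both sides.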